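The drawn reaction is `[n:7]1[n:9][c:10]([n:3][n:4][c:6]1-c1ccc(C(N[C@H](CCSC)C(=O)NCC(O)=O)=O)cc1)C.[CH:11]1[C@@H]2C[C@H]([CH:8]=1)CC2>>C(SC)C[C@@H](NC(c1ccc(cc1)[C@@:6]12[C@@H:11]3[C@H]4CC[C@@H]([C@@H:8]3[C@@:10](C)([N:3]=[N:4]1)[N:9]=[N:7]2)C4)=O)C(=O)NCC(=O)O`. In the substrate, a ring of C6, N7, N9, C10, N3 and N4 bears an aryl group on C6 and a methyl group on C10. C8 and C11 are the two alkene carbons of the norbornene. As drawn, C6-C11 forms and C10-C8 forms. In the product, C11-C8 is a single bond, and N7-N9 and N3-N4 are double bonds.

The drawing shows a cycloaddition of an alkene to a tetrazine, as far as the bicycle that still holds nitrogen.

What barrier should such a step have? The forecaster was shown the structures, the changing bonds, the method and what was asked, but no number. The forecaster reasoned that the four ring nitrogens would lower the acceptor orbital of the tetrazine. It reasoned that the norbornene would need reduced distortion to reach the transition state. The forecaster thought the tetrazine would have to pucker into a boat. It expected the methyl group on C10 to be a mild donor. The aryl group on C6 was expected to give only modest activation. The forecaster concluded that this tetrazine would be of moderate reactivity.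

And how long should the forming bonds be? The forecaster expected both to be long at the saddle point. It reasoned that a symmetric alkene meeting an unsymmetrically substituted ring would give mild asynchronicity. The forecaster reasoned that C6 would keep its conjugation with the aryl ring as long as possible, and that pyramidalizing C6 would cost this conjugation. The forecaster concluded that C6-C11 should be longer than C10-C8.

Now for the energy of the step.

The source of both geometries and energies is the neural network potential OrbMol v2. The potential approximates ωB97M-V/def2-TZVPD. A small network taught on related steps at the potential's target DFT level corrected both geometries and energies.

Throughout, the measure is gas-phase electronic energy, from the partners' complex.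

How high is the barrier, then? The calculation returns a 15.2 kcal/mol barrier. The blind guess of 15.0 kcal/mol for the barrier came out 0.2 kcal/mol too low. The start is one located arrangement of the partners, in one conformer, which need not be the lowest.

How much energy separates the two sides of the step? They stand at an energy of reaction of -21.8 kcal/mol, between the path's two minima.

What does the bonding look like at the saddle point? For this question, GFN2-xTB provided the Wiberg bond orders and the charges. The two new carbon-carbon contacts appear as C6-C11 with a bond order of 0.27 in the transition state and C10-C8 with a bond order of 0.30. The alkene bond of the norbornene stands as C11-C8 with a bond order of 1.52.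

What of the bonds inside the ring? Around C6, the computed structure has C6-N7 with a bond order of 1.25 and C6-N4 with a bond order of 1.21. Around C10, it has N9-C10 with a bond order of 1.25 and C10-N3 with a bond order of 1.22. The two nitrogen-nitrogen bonds appear as N7-N9 with a bond order of 1.51 and N3-N4 with a bond order of 1.56.

Has charge shifted between the partners? Here, the substrate has taken up electron density at the transition state, and the norbornene has given up electron density at the transition state.

Which distances remain to be read? In the product, the new bonds appear as a C6-C11 distance of 1.56 Å at the product end and a C10-C8 distance of 1.55 Å in the path's last minimum. The computed saddle point has a C6-C11 length of 2.19 Å. The forecast of 2.28 Å for C6-C11 proved 0.09 Å too long.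

The other new bond remains. C10-C8 at the transition state, 2.15 Å, is shorter than C6-C11, 2.19 Å. The blind guess of 2.17 Å for C10-C8 at the saddle point proved 0.02 Å too long.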